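What could the forecaster see, and what was hidden? It saw the reactant `C=[CH:2][N+:7]([O-:4])=[CH2:3]`, the product `C=[CH:2][O:4][N:7]=[CH2:3]`, the bonds that change, and the method. It saw no number of the calculation.

The drawn structures say this much. In the reactant C2 is bonded to N7, and N7 bears O4 with opposite formal charges on the pair. In the product C2 is bonded to O4, and no formal charge remains. C2-O4 forms and C2-N7 breaks. N7 and O4 are bonded on both sides, so the reacting atoms close a ring of three.

What has to be known to guess the shape of the saddle point? The forecaster pictured C2 bridging N7 and O4, partly attached to both. It reasoned that such a bridge would keep the two partial bonds close in length, each stretched beyond an ordinary single bond but still bonding. The forecaster expected the product to be the more stable side, since the charge separation would be gone. It reasoned that this would pull the saddle point toward the reactant, while the bridge should hold the two bonds in balance. The forecaster concluded that the transition state would be central.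

And what for the height? The forecaster argued that the vinyl pi system could ease the shift of C2. It held that giving up one bond while the other is only partly made, in a ring of three, should be costly all the same.

Now the calculation, geometry before energy. How long are the two partial bonds? The saddle point shows 1.69 Å for C2-O4 and 1.61 Å for C2-N7 at the transition state. How much bonding do these lengths carry? To read that, a convention is needed: the charges are IAO charges and the bond orders are of Wiberg's kind, in the IAO basis, at B3LYP-D3(BJ)/def2-SVP on the data set's geometries. The calculation gives C2-O4 with a bond order of 0.51 at the transition state and C2-N7 with a bond order of 0.63. On how far each has come: C2-O4 has made 46% of its change in bond order, and C2-N7 has made 36% of its change in bond order. Beside them stands C3-N7 with a bond order of 1.73. Where does the charge sit in the ring? The calculation puts -0.37 e on O4, 0.11 e on N7 and 0.11 e on C2.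

How high is the saddle point? A convention again: energies are given in electronic energy at B3LYP-D3/TZVP in the gas phase, unless something else is named, and a barrier is counted from the reactant as the data set optimised it on its own. The energies are the RGD1 data set's own, at B3LYP-D3/TZVP; the set assigned the saddle point to this reaction with a trained classifier and reports no path followed from it at a DFT level; bond orders and charges are ours, at B3LYP-D3(BJ)/def2-SVP on the data set's geometries. The calculation gives a barrier of 55.4 kcal/mol in electronic energy at B3LYP-D3/TZVP in the gas phase (above the reactant as the data set optimised it on its own). For the balance of the two sides it gives a reaction energy of -5.5 kcal/mol in electronic energy at B3LYP-D3/TZVP in the gas phase (between the molecules of the two sides, each as the data set optimised it on its own). The way back meets a reverse barrier of 61.0 kcal/mol in electronic energy at B3LYP-D3/TZVP in the gas phase (above the product as the data set optimised it on its own).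

What became of each guess? On the forming bond: the blind forecast of 1.98 Å for C2-O4 at the transition state came out 0.29 Å too long. On the breaking bond: the forecast of 1.92 Å for C2-N7 came out 0.31 Å too long. On the place of the saddle point between the two sides: the blind forecast that the transition state would be central holds: this is a central transition state. On the height: the blind forecast of 40.0 kcal/mol for the barrier in electronic energy at B3LYP-D3/TZVP in the gas phase (above the reactant as the data set optimised it on its own) came out 15.4 kcal/mol too low.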